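In the nitrile oxide `Fc1ccccc1[C:9]#[N+:4][O-:3]`, C9, the carbon end of the dipole, bears a phenyl ring with a fluorine atom on the ring carbon next to the point of attachment. N4 stands between C9 and O3, with a formal positive charge on N4 and a formal negative charge on O3. The partner is the terminal alkyne `COC[C:8]#[CH:1]`, which is also an ether: its internal carbon C8 carries a methoxymethyl group, attached through the methylene carbon, and C1, at the open end of the triple bond, carries a hydrogen atom. Each end of the dipole meets one end of the alkyne, and two bonds form in the same step: C9-C8 joins the carbon end of the dipole to the substituted alkyne carbon, and O3-C1 joins the oxygen end to the terminal carbon. No bond breaks outright in the drawing. C9-N4, a triple bond in the dipole, drops to a double bond, and C8-C1, the triple bond of the alkyne, drops to a double bond. The product `COC[c:8]1[c:9](-c2ccccc2F)[n:4][o:3][cH:1]1` contains a new ring of five atoms, in which O3 now bears C1 as well as N4, and C9 and C8 are neighbours.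

Of this reaction's class 47 reactions are computed by us and summarised on a card (the numbers of one class's reactions, counted together); each is, as drawn, a 1,3-dipolar cycloaddition of a nitrile oxide to an alkyne; these reactions all pair a nitrile oxide with a terminal alkyne; of each the card counts the path that bonds the substituted carbon of the alkyne to the carbon end of the dipole. Measured from the separated molecules, every barrier here is an electronic energy at ωB97M-V/def2-TZVP//B3LYP-D3(BJ)/def2-SVP in the gas phase. The barriers on the card centre on a median of 14.2 kcal/mol and, for eight of ten, stay between 10.7 kcal/mol and 16.7 kcal/mol. For a member left out, the estimate by the others' median lies 1.9 kcal/mol from its calculated barrier on the mean; it comes within two kcal/mol for 66% of the members. This reaction's own estimate, made without it, is 14.4 kcal/mol. This reaction's barrier from the calculation itself is 13.4 kcal/mol. Against the card's middle eight tenths this barrier lies inside the span. At 1.0 kcal/mol too high, the estimate's miss is smaller than the card's mean error of 1.9 kcal/mol. At the saddle point, in eight of ten of the card's reactions C9-C8 measures between 2.20 Å and 2.29 Å; the card's estimate is 2.25 Å, the calculated length 2.29 Å; in eight of ten of the card's reactions O3-C1 measures between 2.26 Å and 2.39 Å; the card's estimate is 2.33 Å, the calculated length 2.23 Å.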